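`C=C[N:9]=[N+:6]=[N-:8].C/[CH:5]=[CH:2]\[N+](=O)[O-]>>C=C[N:9]1[N:6]=[N:8][C@@H:2]([N+](=O)[O-])[C@H:5]1C`

`CC[N:9]=[N+:6]=[N-:8].C/[CH:5]=[CH:2]\[N+](=O)[O-]>>CC[N:9]1[N:6]=[N:8][C@H:2]([N+](=O)[O-])[C@@H:5]1C`

The two reactions drawn here belong to one class: read from left to right, each is a 1,3-dipolar cycloaddition of an azide to an alkene.

What stays the same in the vinyl member and the ethyl member is the alkene and the way it joins the azide. The alkene is a nitropropene: C2 carries the nitro group, C5 carries a methyl group, and the two groups are drawn cis across the C5-C2 double bond. The azide is a chain of three nitrogens, N9, N6 and N8, with N9 carrying the substituent and N8 at the open end. In both reactions two bonds form, N9-C5 and N8-C2, and C5-C2 and N9-N6 each drop to a single bond. No bond is drawn as breaking outright. The one change between the members is the group on N9: a vinyl group in the vinyl member, an ethyl group in the ethyl member. That group sits directly on an atom that takes on a new bond, and its own carbons take no part in the bonds that form. Each product is a ring of five atoms, running N9, N6, N8, C2, C5, with a double bond between N6 and N8. The nitro, methyl and N9 groups stay on their atoms, and the vinyl group of the vinyl member keeps its carbon-carbon double bond.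

No lower barrier is named where the two lie within 1.0 kcal/mol; electronic energy and the level B3LYP-D3(BJ)/def2-SVP hold for every barrier here; the geometries come from the gas phase for both media; a barrier means, for both members, the height above the separated molecules. In the gas phase the barrier is 12.8 kcal/mol for the vinyl member and 11.1 kcal/mol for the ethyl member; the ethyl member's is the lower by 1.7 kcal/mol. In a conductor-like polarizable continuum model of toluene the calculation gives 13.0 kcal/mol for the vinyl member and 11.8 kcal/mol for the ethyl member: the ethyl member has the lower one, by 1.2 kcal/mol. Set against the gas phase, the conductor-like model of toluene moves the vinyl member's barrier by +0.2 kcal/mol and the ethyl member's by +0.7 kcal/mol; the gap between the two, counted as the ethyl member's barrier less the vinyl member's, changes from -1.7 kcal/mol to -1.2 kcal/mol, by 0.5 kcal/mol. Over 490 counted pairs, made of 505 reactions of this class, 0.8 kcal/mol is the median size of a barrier's move and 0.3 kcal/mol that of a gap's; eight of ten gaps move by 0.6 kcal/mol or less; of the 278 pairs whose gap is called in the gas phase, the order is kept in the conductor-like model of toluene by 253, turned round by none and too close to call for 25; this pair is one of those counted. With a further pair of the class in view, the gap in the gas phase stands for the gap in the conductor-like model of toluene, give or take 0.6 kcal/mol in eight cases of ten; a barrier by itself moves by 0.8 kcal/mol in the median, at least twice as far as a gap (0.3 kcal/mol); these numbers leave aside how near the continuum model comes to the truth. This pair's gap moves by 0.5 kcal/mol, within the 0.6 kcal/mol that eight of ten keep; and the order stands: the lower barrier is the ethyl member's in the gas phase and in the conductor-like model of toluene.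

How often such an estimate holds was counted on some computed cases of the class; for further cases it may hold less often.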